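Read the groups off the drawing first: `CC[C:7](C)=[C:4]=O.FC(F)[CH:3]=[O:6]>>CC[C@@:7]1(C)[C:4](=O)[O:6][C@@H:3]1C(F)F`. On the left, C7 carries an ethyl group and a methyl group and is double-bonded to C4, and C4 in turn carries the oxygen at the end of the ketene chain. On the aldehyde side, C3 carries one hydrogen and a difluoromethyl group and is double-bonded to O6. On the right, the two molecules have become one ring of four atoms, with the ethyl and methyl groups on one ring carbon and the difluoromethyl group on the neighbouring ring carbon. Two new bonds must form, C7-C3 and C4-O6. C7-C4 drops to a single bond, and C3-O6 drops to a single bond. The step drawn here, read from left to right, is a [2+2] cycloaddition of a ketene with a carbonyl compound to a beta-lactone.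

A synthetic chemist who reads a barrier wants to know what stands behind the number. The saddle point and the minima on both sides were optimised once, at B3LYP-D3(BJ)/def2-SVP. Every other level named below is a single point on those geometries. The structures stay as they are, and the way of counting the energy is what changes. How high is the barrier for this pair of molecules? What does each further level make of the same saddle point? How far apart do the levels lie?

One convention comes first: barriers are counted from the separated molecules; unless something else is named they are given in electronic energy, in the gas phase, at B3LYP-D3(BJ)/def2-SVP. The reference figure for everything below is a barrier in electronic energy above the separated molecules at B3LYP-D3(BJ)/def2-SVP in the gas phase that comes to 18.3 kcal/mol. The first single point yields a barrier in electronic energy above the separated molecules at B3LYP/def2-SVP//B3LYP-D3(BJ)/def2-SVP in the gas phase that comes to 25.1 kcal/mol. The second yields a barrier in electronic energy above the separated molecules at PBE0-D3(BJ)/def2-SVP//B3LYP-D3(BJ)/def2-SVP in the gas phase that comes to 16.0 kcal/mol. The third brings a barrier in electronic energy above the separated molecules at M06-2X/def2-TZVP//B3LYP-D3(BJ)/def2-SVP in the gas phase that comes to 22.1 kcal/mol. The fourth brings a barrier in electronic energy above the separated molecules at ωB97X-D/def2-TZVP//B3LYP-D3(BJ)/def2-SVP in the gas phase that comes to 23.1 kcal/mol.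

Now the other end of the step: what energy separates the two starting molecules from the finished ring? The reference figure here is a reaction energy in electronic energy between the separate, relaxed molecules of the two sides at B3LYP-D3(BJ)/def2-SVP in the gas phase that comes to -40.4 kcal/mol. The other levels come in the same sequence as before. First comes a reaction energy in electronic energy between the separate, relaxed molecules of the two sides at B3LYP/def2-SVP//B3LYP-D3(BJ)/def2-SVP in the gas phase that comes to -34.0 kcal/mol. Next comes a reaction energy in electronic energy between the separate, relaxed molecules of the two sides at PBE0-D3(BJ)/def2-SVP//B3LYP-D3(BJ)/def2-SVP in the gas phase that comes to -48.6 kcal/mol. The third is a reaction energy in electronic energy between the separate, relaxed molecules of the two sides at M06-2X/def2-TZVP//B3LYP-D3(BJ)/def2-SVP in the gas phase that comes to -39.0 kcal/mol. The fourth is a reaction energy in electronic energy between the separate, relaxed molecules of the two sides at ωB97X-D/def2-TZVP//B3LYP-D3(BJ)/def2-SVP in the gas phase that comes to -39.5 kcal/mol.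

Last come the shifts in the barrier, each counted against the level that supplied the geometry. On the dispersion term, at B3LYP-D3(BJ)/def2-SVP, in electronic energy, the D3(BJ) dispersion term lowers the barrier, counted from the separated molecules, by 6.7 kcal/mol. Then, going from B3LYP-D3(BJ)/def2-SVP to PBE0-D3(BJ)/def2-SVP//B3LYP-D3(BJ)/def2-SVP, in electronic energy in the gas phase, lowers the barrier, counted from the separated molecules, by 2.4 kcal/mol. Next, going from B3LYP-D3(BJ)/def2-SVP to M06-2X/def2-TZVP//B3LYP-D3(BJ)/def2-SVP, in electronic energy in the gas phase, raises the barrier, counted from the separated molecules, by 3.7 kcal/mol. And finally, going from B3LYP-D3(BJ)/def2-SVP to ωB97X-D/def2-TZVP//B3LYP-D3(BJ)/def2-SVP, in electronic energy in the gas phase, raises the barrier, counted from the separated molecules, by 4.7 kcal/mol.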